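What has to happen in `COc1ccccc1[S:8]C.C[C:7](=[O:4])[O:5][OH:3]>>COc1ccccc1[S@:8](C)=[O:3].C[C:7]([OH:4])=[O:5]`, and how high is the barrier on the way there?

Start with the bonds. S8-O3 forms and H3-O4 forms; O3-O5 breaks and O3-H3 breaks. That makes two new bonds and two lost ones, and each of the four involves O3 or H3.

Now look at the partners. In `COc1ccccc1[S:8]C`, S8 carries two single bonds: one to a methyl group and one to a benzene ring, and the neighbouring carbon of that ring bears a methoxy group. In `C[C:7](=[O:4])[O:5][OH:3]`, C7 carries a methyl group, a double bond to O4 and a single bond to O5. O5 is joined to O3, and O3 bears H3. The chain of the peroxy acid thus runs from C7 through O5 and O3 to H3, with O4 as the second oxygen on C7.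

Follow O3 through the step. On the left it stands between O5 and H3; on the right its sole partner is S8, as the oxygen of the sulfoxide `COc1ccccc1[S@:8](C)=[O:3]`. S8 keeps its methyl group and its ring, and the product is drawn with a defined configuration at S8.

Now follow H3. It leaves O3 and ends on O4, and this changes the acid part as well. O5-C7 rises to a double bond, and C7-O4 drops to a single bond. In `C[C:7]([OH:4])=[O:5]`, O4 is the hydroxyl oxygen and O5 is the carbonyl oxygen, so the two oxygens on C7 have exchanged their roles. All six bond changes belong to the same step, and a single saddle point stands between the two partners and the two products.

Energies are electronic, at B3LYP-D3(BJ)/def2-SVP; the barrier is counted from the complex of the two partners; each number in a solvent rests on single points at the gas-phase geometries and is set against the gas phase; 0.5 kcal/mol or less counts as about the same.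

The transfer of O3 to S8 has a barrier of 15.7 kcal/mol in the gas phase in the calculation.

Acetonitrile lowers the barrier by 3.4 kcal/mol in the conductor-like model and lowers it by 2.6 kcal/mol in SMD.

Toluene lowers the barrier by 1.7 kcal/mol in the conductor-like model and lowers it by 1.5 kcal/mol in SMD.

Acetonitrile leaves the barrier 1.7 kcal/mol below where toluene leaves it, both in the conductor-like model.

The charges are IAO charges.

The named atoms are S8 of the sulfide and C7, O3, O4, O5 and H3 of the peroxy acid: S8-O3 and H3-O4 form, O3-H3 and O3-O5 break, O5-C7 rises to a double bond, and C7-O4 drops to a single bond.

The named atoms bear 0.69 e more charge, whatever its sign, at the transition state than at the reactant end of the path.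

In every 100 steps computed alike whose named atoms bear over 0.10 e more charge, signs aside, at the transition state, acetonitrile in the conductor-like model lowers the barrier in 62, raises it in 17 and leaves it about the same in 21: this step belongs to the 62 with the lower barrier; in SMD acetonitrile lowers this step's barrier.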